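Which bonds have to be made and broken in `C[C:10](=[CH2:8])/[CH:3]=[CH:1]\[CH:5]=[CH:6]/[C:4](C1CC1)=[CH2:7]>>C/[C:10]1=[CH:3]/[CH:1]=[CH:5]\[CH:6]=[C:4](\C2CC2)[CH2:7][CH2:8]1`? C8-C7 forms, and it joins the two methylene ends of the chain. C8-C10 and C4-C7 drop to single bonds, and C3-C1 and C5-C6 do the same, while C10-C3, C1-C5 and C6-C4 rise to double bonds. Count round the product and you find an eight-membered ring, with the methyl group and the cyclopropyl group attached to it. The step drawn here, read from left to right, is an 8 pi electrocyclic ring closure of an octatetraene. The barrier is counted from the lowest conformer of the tetraene; the reactant end of the computed path is a coiled form of the chain that lies above that conformer, so the small height over that end is not the barrier of the reaction.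

So what do you want to know? How high is the climb to the saddle point, and is that height one number or several? How far does the number move when you change the kind of energy? Fix the convention first: unless something else is named, barriers are counted from the reactant at its lowest located minimum and given in electronic energy, in the gas phase, at ωB97M-V/def2-TZVP//B3LYP-D3(BJ)/def2-SVP.

Start from the bare electronic energy. The calculation finds a barrier that comes to 12.9 kcal/mol in electronic energy above the reactant at its lowest located minimum at ωB97M-V/def2-TZVP//B3LYP-D3(BJ)/def2-SVP in the gas phase. Now the vibrations come in. Zero-point energy is the vibrational energy a molecule keeps even in its lowest vibrational state. With that term included, you arrive at a barrier that comes to 13.4 kcal/mol in electronic energy with zero-point energy above the reactant at its lowest located minimum at ωB97M-V/def2-TZVP//B3LYP-D3(BJ)/def2-SVP in the gas phase. How big is that step? Going from electronic energy to electronic energy with zero-point energy at B3LYP-D3(BJ)/def2-SVP in the gas phase moves the barrier, counted from the reactant at its lowest located minimum, by 0.5 kcal/mol: the two values count as about the same.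

Take enthalpy next, and you read a barrier that comes to 12.7 kcal/mol in enthalpy above the reactant at its lowest located minimum at ωB97M-V/def2-TZVP//B3LYP-D3(BJ)/def2-SVP in the gas phase. Compare the two ends of that move: going from electronic energy to enthalpy at B3LYP-D3(BJ)/def2-SVP in the gas phase moves the barrier, counted from the reactant at its lowest located minimum, by 0.2 kcal/mol: the two values count as about the same.

What about free energy? With every mode treated as harmonic, the saddle point stands at a barrier that comes to 15.1 kcal/mol in free energy (harmonic, 1 atm) above the reactant at its lowest located minimum at ωB97M-V/def2-TZVP//B3LYP-D3(BJ)/def2-SVP in the gas phase. And the low modes? Their treatment after Grimme yields a barrier that comes to 14.3 kcal/mol in free energy (low modes after Grimme, 1 atm) above the reactant at its lowest located minimum at ωB97M-V/def2-TZVP//B3LYP-D3(BJ)/def2-SVP in the gas phase.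

Now change the standard state. The harmonic treatment then shows a barrier that comes to 15.1 kcal/mol in free energy (harmonic, 1 M) above the reactant at its lowest located minimum at ωB97M-V/def2-TZVP//B3LYP-D3(BJ)/def2-SVP in the gas phase. The Grimme treatment of the low modes shows a barrier that comes to 14.3 kcal/mol in free energy (low modes after Grimme, 1 M) above the reactant at its lowest located minimum at ωB97M-V/def2-TZVP//B3LYP-D3(BJ)/def2-SVP in the gas phase.

Where does the step lead? The path ends with a -24.6 kcal/mol reaction energy in electronic energy between the minima at the two ends of the path at B3LYP-D3(BJ)/def2-SVP in the gas phase. The same path shows a -27.0 kcal/mol reaction energy in electronic energy between the minima at the two ends of the path at ωB97M-V/def2-TZVP//B3LYP-D3(BJ)/def2-SVP in the gas phase.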